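The bonds to be made and broken, called by their atom labels, are read from the drawn reaction `[H]/N=[C:7](N=C)/[C:1]([OH:8])=[CH:5]\O>>[H]/N=[C:7](\N=C)[CH:5](O)/[C-:1]=[O+:8]/[H]`. This step is classed by the bonds that change in it: a carbon-carbon bond forms, a carbon-carbon bond breaks, a carbon-oxygen single bond becomes a double bond and a carbon-carbon double bond becomes a single bond; the other members are steps that start from one molecule, taken from a public data set and computed anew, that share this pattern. The class takes in which changing bonds share an atom and leaves out all else in a structure; in size the members go up to 10 non-hydrogen atoms. C7-C5 is the bond to be made and C1-C7 the bond to be broken. The reactant is one open-chain molecule with no formal charges, built on the C1-C5 double bond. C1 carries the hydroxyl oxygen O8 and the carbon C7, while C5 carries a second hydroxyl group and a hydrogen. C7 is the carbon of an imine with a hydrogen on its nitrogen, and its remaining bond goes to a second nitrogen, which is double-bonded to a methylene end. The unit headed by C7 leaves C1 and attaches to the neighbouring C5. In the same step, C1-O8 rises to a double bond and C1-C5 drops to a single bond. At the saddle point, C1, C5 and C7 form a three-membered ring, and O8 lies outside it. In the product, C5 bears C7, C1, a hydroxyl group and a hydrogen. C1 has two neighbours, C5 and O8, and a formal negative charge, while O8 bears a hydrogen and a formal positive charge. Gas phase, electronic energies, barriers from the minimum at the reactant end of the path; the geometries come from B3LYP-D3(BJ)/def2-SVP. At B3LYP-D3(BJ)/def2-SVP this step's barrier is 74.7 kcal/mol, at ωB97M-V/def2-TZVP 70.9 kcal/mol: a move by -3.8 kcal/mol. Eight of ten of the 73 steps of its class computed alike show a move between -4.4 kcal/mol and -0.3 kcal/mol, with a median of -2.7 kcal/mol: this step lies inside that span. The barrier at B3LYP-D3(BJ)/def2-SVP with the class's median added came within 2.4 kcal/mol of the barrier at ωB97M-V/def2-TZVP in eight of ten or more of these steps: allow for as much on a next step of the class. This step's own two misses: 3.8 kcal/mol with nothing added, 1.1 kcal/mol with the median added (72.0 kcal/mol against 70.9 kcal/mol); the second is within the allowance. This step is itself among the 73 steps counted.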